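`C[N+:2]([C-:4](c1ccc(Br)cc1)[CH:1]=[CH2:6])=[CH2:8]`

Which bonds, among the atoms C8, C6, C1, C4 and N2, have to be made and broken in `C[N+:2]([C-:4](c1ccc(Br)cc1)[CH:1]=[CH2:6])=[CH2:8]>>C[N:2]1[C:4](c2ccc(Br)cc2)=[CH:1][CH2:6][CH2:8]1`?

The step drawn here, read from left to right, is a 1,5-electrocyclisation of a C-vinyl azomethine ylide.

Which bond is made outright? C8-C6 forms. It joins the two ends of a chain of five atoms, which runs C8, N2, C4, C1, C6 in the reactant. Both of these end atoms are methylene carbons, each with two hydrogens, and the reactant has no bond between them.

Which bonds give something up? No bond on the list breaks outright. The two double bonds of the reactant are the ones that change: N2-C8 drops to a single bond, and C1-C6 drops to a single bond. Between them, C4-C1, a single bond as drawn, rises to a double bond.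

What sits at the reacting atoms of the reactant? N2 bears a methyl group and the formal positive charge. C4 bears the formal negative charge and a phenyl ring with a bromine para to C4, and it carries no hydrogen. C1 carries one hydrogen.

What is new in the product? A five-membered ring now stands, made up of N2, C4, C1, C6 and C8, and the formal charges are gone. N2 is a neutral ring nitrogen with its methyl group. C4 holds the bromophenyl ring and a ring double bond to C1, and C6 and C8 are ring methylene groups.

The geometries come from B3LYP-D3(BJ)/def2-SVP; the barriers, electronic energies in the gas phase, count from the reactant at its lowest located minimum.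

This step's barrier reads 11.1 kcal/mol at M06-2X/def2-TZVP and 9.1 kcal/mol at ωB97M-V/def2-TZVP, a move by -2.0 kcal/mol.

Over 93 steps of the class, computed alike, that change has a median of -1.6 kcal/mol; its middle eight tenths run from -2.4 kcal/mol to -1.4 kcal/mol: this step lies inside that span.

A next step of this class computed alike: its barrier at M06-2X/def2-TZVP plus the class's median, give or take 0.8 kcal/mol, is what to expect at ωB97M-V/def2-TZVP: it held in eight of ten or more of these steps.

On this step itself 11.1 kcal/mol with the median added gives 9.5 kcal/mol, 0.4 kcal/mol from the 9.1 kcal/mol at ωB97M-V/def2-TZVP: within that allowance; without the median added the miss is 2.0 kcal/mol; this step is one of the 93 steps counted.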